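The question is this: for the step `C[C:3]1(C)O[C:5](O)=[N:8][C:4]1=O>>C[C:3]1(C)O[C@@:5]1(O)[N:8]=[C:4]=O`, how high is the barrier and what does the transition state look like?

The forecaster pictured a migration in which C3 would move from the carbonyl carbon C4 to the imino carbon C5. The drawn structures give the atoms for this. C3 bears two methyl groups and the ring oxygen and is joined to C4. C5 bears the hydroxyl group and the ring oxygen and is joined to N8 by a double bond. As drawn, C3-C5 forms, C3-C4 breaks, C4-N8 rises to a double bond and C5-N8 drops to a single bond. The five-membered ring of the reactant gives way to a three-membered ring of C3, the ring oxygen and C5. C4 ends up outside that ring, doubly bonded to N8 and to its own oxygen.

The forecaster reasoned that C5 would be electron-poor enough to accept the migrating bond. It reasoned that the electrons of the carbon-nitrogen double bond would slide onto N8 and on toward C4 as C3-C4 let go. The forecaster argued that the two methyl groups and the adjacent oxygen would help by supporting the partial positive character on the migrating carbon. Against this, the forecaster judged that the step would have to pay for exchanging a five-membered ring for a three-membered one. It pictured a bridged transition state with C3 roughly between C4 and C5 and with poor overlap across the three centres. The forecaster assumed that no catalyst or proton relay would assist, and it concluded with a single figure for the barrier. It reasoned that a step leading uphill to such a product should have its transition state on the product side, and it judged the position late. The forecaster expected C3-C4 to be well stretched at that point, and it expected the forming C3-C5 bond to be already somewhat shorter.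

What follows is electronic energy at M06-2X/def2-TZVP on geometries from B3LYP-D3(BJ)/def2-SVP in the gas phase wherever nothing else is named, with each barrier counted from the minimum at the reactant end of the path. The saddle point between the two structures carries a single imaginary frequency of 642i cm-1, and the path runs in one stage.

The geometry comes next. The reactant end of the path has C3-C4 at 1.55 Å at the reactant end of the path. The optimised saddle point has C3-C4 at 2.14 Å at the transition state. The forecast of 2.05 Å for C3-C4 is 0.09 Å shorter than the calculated value and counts as a hit. The new bond at the saddle point stands with C3-C5 at 1.83 Å. The forecast of 1.95 Å for C3-C5 is 0.12 Å longer than the calculated value and counts as a hit. Then comes C3-C5 at 1.48 Å at the product end of the path.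

On the height of the climb, with the saddle point and the minima on both sides kept as optimised at B3LYP-D3(BJ)/def2-SVP, the barrier in electronic energy above the minimum at the reactant end of the path in the gas phase comes to 78.0 kcal/mol at B3LYP-D3(BJ)/def2-SVP, 78.3 kcal/mol at ωB97M-V/def2-TZVP and 77.1 kcal/mol at M06-2X/def2-TZVP. The blind forecast of 48.0 kcal/mol for the barrier in electronic energy above the minimum at the reactant end of the path at M06-2X/def2-TZVP//B3LYP-D3(BJ)/def2-SVP in the gas phase lies 29.1 kcal/mol under the calculated value. For the step as a whole, the calculation has a reaction energy in electronic energy between the minima at the two ends of the path at M06-2X/def2-TZVP//B3LYP-D3(BJ)/def2-SVP in the gas phase that comes to 28.7 kcal/mol.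

That leaves the look of the saddle point. By bond order is meant the Wiberg bond order in the IAO basis, by charge the IAO charge, at B3LYP-D3(BJ)/def2-SVP. On this measure, the structure has a bond order of 0.40 for C3-C5 at the transition state and a bond order of 0.28 for C3-C4. The two remaining bonds on the list stand at a bond order of 1.51 for C4-N8 and a bond order of 1.06 for C5-N8. The motion over the saddle point divides as follows: C3-C5 makes up 42% of the stretching of the two forming and breaking bonds in the imaginary mode, and C3-C4 makes up 58% of the stretching of the two forming and breaking bonds in the imaginary mode. As for progress, C3-C5 stands at 44% of its change in bond order at the transition state, and C3-C4 stands at 70% of its change in bond order. The two forming and breaking bonds have made 57% of their change in bond order on average, with a synchronicity of 0.77 at the transition state. On the position of the saddle point along the path, the blind forecast that the transition state would be late does not hold: this is a central transition state.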